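How high is the climb when a ring carbon with an open valence reaches for the allyl group on the carbon next door?

Here is the step as drawn: `O=C(O)COc1ccc(-c2oc(=O)c(SCCc3ccccc3)c(OC[CH:6]=[CH2:3])[c:4]2)cc1>>O=C(O)COc1ccc(-c2oc(=O)c(SCCc3ccccc3)c3[c:4]2[C@H:6]([CH2:3])CO3)cc1`.

In the reactant, C4 is the carbon with the open valence, in a six-membered ring that also holds a ring oxygen and a carbonyl group. One neighbour of C4 carries the aryl ring with its oxyacetic acid chain. The other neighbour carries the allyl ether oxygen, and the thioether chain stands on the carbon beyond that. The allyl group has its double bond at C3-C6, with C3 as the methylene end. In the product, a new ring holds C4, C6, the methylene group on the ether oxygen, that oxygen and the ring carbon bearing it. C3 stays outside this ring as a methylene end and now carries the open valence. C6-C4 forms, and C3-C6 falls to a single bond.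

In kind, the step is a five-membered ring closure by an aryl radical on an allyl group.

How long is the forming bond at the transition state, and how much has the double bond stretched there? The new bond comes in with C6-C4 at 2.32 Å at the saddle point and a C6-C4 distance of 1.52 Å at the end of the path. The old double bond shows C3-C6 of length 1.32 Å at the path's reactant end, a C3-C6 distance of 1.34 Å at the saddle point and a C3-C6 distance of 1.48 Å in the path's last minimum.

Now the energy. For all that comes next, values are gas-phase free energy (low modes treated after Grimme, 298 K, 1 atm), measured from the path's first minimum.

Both energies and geometries stem from OrbMol v2, a neural network potential.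

So how high is the climb? The calculation puts the step at a barrier of 3.0 kcal/mol. The path was followed from one starting conformer.

And where does the step come to rest? It closes with a reaction energy of -32.8 kcal/mol from one end of the path to the other. The potential approximates ωB97M-V in def2-TZVPD.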